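Which bonds have to be made and broken in `Cl[C:5]#[N+:4][O-:8].CC(=O)O[C:9]1=[CH:6]CCCC1>>CC(=O)O[C@:9]12CCCC[C@H:6]1[O:8][N:4]=[C:5]2Cl`? Two new bonds have to be made, C5-C9 and O8-C6, and none has to be broken outright. The step drawn here, read from left to right, is a 1,3-dipolar cycloaddition of a nitrile oxide to an alkene.

Take the two molecules in turn. What is the nitrile oxide here? It is a chain of three heavy atoms with a chlorine atom at its carbon end: C5 bears the chlorine and is triple-bonded to N4. N4 carries the formal positive charge, and O8, bonded to N4, carries the formal negative charge. And the alkene? It is a six-membered carbon ring with one double bond, C9-C6, and four methylene groups complete the ring. C9 bears the acetate group through the ester oxygen and has no hydrogen, while C6 bears one hydrogen.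

Which end of the nitrile oxide meets which alkene carbon? You can read that off the right-hand side: C5 bonds to C9, the carbon with the acetate group, and O8 bonds to C6, the carbon with the hydrogen. In the same step, C5-N4 drops to a double bond and C9-C6 drops to a single bond.

What is new in the product? You now have a five-membered ring of C5, N4, O8, C6 and C9, fused to the six-membered carbon ring at C9-C6. C9 holds the acetate group and C5, C6 holds O8 and its hydrogen, and C5 holds the chlorine. The formal charges are gone.

Barriers from the separated molecules, in electronic energy, in the gas phase, on geometries optimised at B3LYP-D3(BJ)/def2-SVP. This step's barrier reads 16.3 kcal/mol at B3LYP/def2-SVP and 7.8 kcal/mol at B3LYP-D3(BJ)/def2-SVP, a move by -8.5 kcal/mol. Over 1,453 steps of the class, computed alike, that change has a median of -7.7 kcal/mol; its middle eight tenths run from -9.1 kcal/mol to -6.3 kcal/mol: this step lies inside that span. A next step of this class computed alike: its barrier at B3LYP/def2-SVP plus the class's median, give or take 1.4 kcal/mol, is what to expect at B3LYP-D3(BJ)/def2-SVP: it held in eight of ten or more of these steps. Held against this step: the sum, 8.6 kcal/mol, lies 0.8 kcal/mol from the barrier at B3LYP-D3(BJ)/def2-SVP, 7.8 kcal/mol: inside the allowance.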